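Let us start with what the two paths share. On the board we have one pair of molecules, the azide `C=C[N:4]=[N+:5]=[N-:8]` and the terminal alkyne `Fc1cccc([C:6]#[CH:7])c1`. In the azide a chain of three nitrogens runs N4, N5, N8, with a vinyl group on N4 and no further group on N8. In the alkyne, C6 carries the fluorophenyl ring, C7 carries the hydrogen, and a triple bond joins the two carbons. However these two molecules meet, the ends of the nitrogen chain bond to the two alkyne carbons, and N5 stays in the middle with no new partner. The product on either path is a five-membered ring of three nitrogens and two carbons, with the vinyl group on one ring nitrogen and the fluorophenyl ring on one ring carbon. Two bonds form, and the drawing shows none breaking.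

The fork lies in the pairing, as each end of the chain can go to either carbon. One pairing is drawn as `C=C[N:4]=[N+:5]=[N-:8].Fc1cccc([C:6]#[CH:7])c1>>C=C[n:4]1[n:5][n:8][c:6](-c2cccc(F)c2)[cH:7]1`. Here N4-C7 forms and N8-C6 forms. The substituted carbon ends up bonded to the terminal nitrogen, and we call this the substituted carbon at terminal nitrogen path; its product is `C=Cn1cc(-c2cccc(F)c2)nn1`. The other pairing is drawn as `C=C[N:4]=[N+:5]=[N-:8].Fc1cccc([C:6]#[CH:7])c1>>C=C[n:4]1[n:5][n:8][cH:7][c:6]1-c1cccc(F)c1`. Now N4-C6 forms and N8-C7 forms. The substituted carbon ends up bonded to the nitrogen with the vinyl group, and we call this the substituted carbon at substituted nitrogen path; its product is `C=Cn1nncc1-c1cccc(F)c1`. In this second product the vinyl group and the fluorophenyl ring stand on neighbouring ring atoms, while in the other product one ring carbon lies between them.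

Let us fix our yardstick for the bonds: by bond order is meant the Wiberg bond order in the IAO basis, at B3LYP-D3(BJ)/def2-SVP. Three questions are now open. How far have the new bonds come at each transition state? Which pairing has the smaller barrier, and by what margin? Do the two new bonds of one path keep pace with each other?

We take the pairing with C7 on N4 to begin with. In the calculation, N4-C7 has made 22% of its change in bond order at the transition state of the substituted carbon at terminal nitrogen path, and N8-C6 has made 21% of its change in bond order. Now we turn to the pairing with C6 on N4. Here N4-C6 has made 19% of its change in bond order at the transition state of the substituted carbon at substituted nitrogen path, and N8-C7 has made 25% of its change in bond order.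

Next come the heights of the two saddle points. Here the level is ωB97M-V/def2-TZVP//B3LYP-D3(BJ)/def2-SVP in the gas phase, energies are told in electronic energy and a barrier is measured from the separated molecules, save where something else is named. Putting the two paths side by side, going from the substituted carbon at substituted nitrogen path to the substituted carbon at terminal nitrogen path raises the barrier in electronic energy above the separated molecules at ωB97M-V/def2-TZVP//B3LYP-D3(BJ)/def2-SVP in the gas phase by 1.6 kcal/mol, from 19.9 kcal/mol to 21.5 kcal/mol. On the verdict for this pair, the substituted carbon at substituted nitrogen path is favoured over the substituted carbon at terminal nitrogen path, of the paths computed.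

What sets the two transition states apart? We can begin with how far each has travelled. The mean share of their change in bond order that the two forming bonds have made at the transition state of the substituted carbon at substituted nitrogen path, 22%, and that at the transition state of the substituted carbon at terminal nitrogen path, 22%, are about the same. On the position along the path, the transition state is early in both paths.

Now the balance between the two new bonds on each path. N4-C7 and N8-C6 are about equally far along at the transition state of the substituted carbon at terminal nitrogen path. Setting the two paths beside each other on this balance, the synchronicity at the transition state of the substituted carbon at terminal nitrogen path, 0.98, is larger than that at the transition state of the substituted carbon at substituted nitrogen path, 0.87.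

What about the two products themselves? The reaction energy in electronic energy between the separate, relaxed molecules of the two sides at ωB97M-V/def2-TZVP//B3LYP-D3(BJ)/def2-SVP in the gas phase on the substituted carbon at substituted nitrogen path, -70.8 kcal/mol, is higher than that on the substituted carbon at terminal nitrogen path, -73.2 kcal/mol.

We close with one more pair of barriers: the barrier in electronic energy above the separated molecules at B3LYP-D3(BJ)/def2-SVP in the gas phase on the substituted carbon at terminal nitrogen path, 15.2 kcal/mol, is higher than that on the substituted carbon at substituted nitrogen path, 13.5 kcal/mol.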